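What exactly changes between the two sides of this step, atom by atom?

Start with the drawing, `CC(C)C[C:5](/[CH:9]=[N:3]/C)=[N+:7]=[N-:1]>>CC(C)C[c:5]1[cH:9][n:3](C)[n:1][n:7]1`, and with what sits on the reacting atoms. On the left, C5 carries an isobutyl group, attached through its methylene end, and is bonded to C9, which carries one hydrogen. C9 is double-bonded to N3, and N3 bears a methyl group. C5 is also double-bonded to N7, and N7 is double-bonded to the terminal N1; these three atoms make up the diazo group, with a positive formal charge on N7 and a negative one on N1. As drawn, from left to right, this step is a ring closure of an alpha-diazoimine to a 1,2,3-triazole.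

The molecule on the right is a triazole, a five-membered ring of two carbons and three nitrogens. Read along the ring, its atoms stand in the sequence C5, C9, N3, N1, N7. One new bond closes it: N3-N1 forms, between the imine nitrogen and the terminal nitrogen of the diazo group. No pair of atoms bonded on the left comes apart on the right. With the ring written in localised double bonds, C9-C5 rises to a double bond, and N3-C9 and C5-N7 each drop to a single bond. The formal charges on N7 and N1 are gone.

The comparison is of electronic energies in the gas phase; one set of geometries, optimised at B3LYP-D3(BJ)/def2-SVP, serves both levels; reaction energies are differences between the reactant and the product, each at its lowest located minimum. From B3LYP-D3(BJ)/def2-SVP to B3LYP-D3(BJ)/def2-TZVP this step's reaction energy goes from -22.0 kcal/mol to -20.1 kcal/mol; the shift is +1.9 kcal/mol. In this class, with 92 steps counted, the median shift is +2.3 kcal/mol, with eight of ten between +1.9 kcal/mol and +2.8 kcal/mol; among those counted, this step lies at the lower end of that span. Given a further step of the class, the reaction energy at B3LYP-D3(BJ)/def2-TZVP is estimated as the one at B3LYP-D3(BJ)/def2-SVP plus 2.3 kcal/mol, allowing 0.5 kcal/mol, as far as that span reaches from the median; that margin is on the change of level alone. Worked on this step, -22.0 kcal/mol plus 2.3 kcal/mol makes -19.7 kcal/mol; the calculation at B3LYP-D3(BJ)/def2-TZVP has -20.1 kcal/mol, a gap of 0.4 kcal/mol, inside the margin.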